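A: Begin with what the forecaster could see. It had the two drawn structures, `FC(F)(F)O/[CH:5]=[CH:8]\[CH2:6][O:9][CH:4]=[CH2:1]` and `FC(F)(F)O[C@@H:5]([CH2:1][CH:4]=[O:9])[CH:8]=[CH2:6]`, the list of bonds that change, the chair shape and the level. It saw no energy, no length and no bond order.

B: And what can anyone read off those drawings?

A: Six atoms take part: C1, C4, O9, C6, C8 and C5. C1-C5 forms and O9-C6 breaks. C4-O9 rises to a double bond, C6-C8 rises to a double bond, C1-C4 drops to a single bond and C8-C5 drops to a single bond. The trifluoromethoxy group stands on C5, at a cis double bond.

B: How did the forecaster get from there to a barrier?

A: The forecaster reasoned that the oxygen on C5 would feed electron density into the allyl part and steady positive character there as the carbon-oxygen bond loosens. It thought the fluorines would weaken that help but should leave its direction unchanged. The forecaster argued that the cis double bond would put the substituent in a pseudoaxial place in the chair, and that this would cost some energy. The barrier was expected to end close to that of the unsubstituted parent.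

B: And the geometry?

A: The forecaster pictured both partial bonds as long, and it expected the breaking carbon-oxygen bond to be stretched a good way. The forecaster judged both bonds to be near the midpoint of their change and thought the energy release would be mild, so it guessed a central transition state.

B: Then the saddle point itself. What kind of stationary point is it?

A: The six reacting atoms form a chair ring there, and the optimised structure has a single imaginary frequency of 444i cm-1. Along the path, the path runs in one stage.

B: How long is the new carbon-carbon contact?

A: The optimised geometry shows C1-C5 measuring 2.36 Å at the transition state. The forecast of 2.40 Å for C1-C5 came out 0.04 Å too long, which counts as a hit.

B: And the bond to oxygen?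

A: It starts with O9-C6 measuring 1.42 Å at the reactant end of the path, and at the top of the path the calculation finds O9-C6 measuring 1.94 Å at the transition state. On this second distance, the forecast of 2.25 Å for O9-C6 came out 0.31 Å too long.

B: How high is the climb? State the convention before any energy.

A: The convention is this: unless something else is named, an energy here is an electronic energy at ωB97M-V/def2-TZVP on geometries from B3LYP-D3(BJ)/def2-SVP in the gas phase, and a barrier is counted from the reactant at its lowest located minimum. The step ends with a reaction energy in electronic energy between the separate, relaxed molecules of the two sides at ωB97M-V/def2-TZVP//B3LYP-D3(BJ)/def2-SVP in the gas phase that comes to -17.1 kcal/mol. The computed climb is a barrier in electronic energy above the reactant at its lowest located minimum at ωB97M-V/def2-TZVP//B3LYP-D3(BJ)/def2-SVP in the gas phase that comes to 34.3 kcal/mol. As for the height, the blind forecast of 28.0 kcal/mol for the barrier in electronic energy above the reactant at its lowest located minimum at ωB97M-V/def2-TZVP//B3LYP-D3(BJ)/def2-SVP in the gas phase came out 6.3 kcal/mol too low.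

B: That leaves the place of the saddle point along the change. How are bond orders defined here?

A: A word on definitions: the charges are IAO charges and the bond orders are of Wiberg's kind, in the IAO basis, at B3LYP-D3(BJ)/def2-SVP. By that count C1-C5 has made 31% of its change in bond order at the transition state, and O9-C6 has made 56% of its change in bond order. The forecaster had put both bonds near the midpoint, but on this measure C1-C5 is less far along than that.

B: And the average of the two?

A: In the calculation, on average the two forming and breaking bonds stand at 43% of their change in bond order. Concerning the position, the blind forecast that the transition state would be central holds: this is a central transition state.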